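Two new carbon-carbon bonds have to be made in `CCO[c:10]1[n:1][n:4][cH:7][n:9][n:8]1.[CH:11]#[CH:6]>>CCO[C@:10]12[N:1]=[N:4][C@H:7]([N:9]=[N:8]1)[CH:6]=[CH:11]2`: C10-C11 and C7-C6. C10 is the ring carbon that bears the ethoxy group, and C7 is the ring carbon that bears hydrogen. As drawn, no bond breaks. Around the six-membered ring of C10, N1, N4, C7, N9 and N8, the bonds C10-N1, C10-N8, N4-C7 and N9-C7 each drop to a single bond, while N1-N4 and N8-N9 each rise to a double bond. C11-C6 drops to a double bond. In the product, C10 and C7 are joined by three bridges of two atoms each: N1-N4, N8-N9 and C11-C6. The step drawn here, read from left to right, is a Diels-Alder reaction of an azine with an alkyne.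

Where do the structures for the energies of this step come from? The saddle point and the minima on both sides were optimised at B3LYP-D3(BJ)/def2-SVP in gas phase. Every other level here is a single point on those structures.

What does a change of level do to the barrier? Unless something else is named, barriers are counted from the separated molecules and given in electronic energy, in the gas phase, at B3LYP-D3(BJ)/def2-SVP. One level keeps the method of the geometry and changes the basis set. Going from B3LYP-D3(BJ)/def2-SVP to B3LYP-D3(BJ)/6-31G(d)//B3LYP-D3(BJ)/def2-SVP, in electronic energy in the gas phase, lowers the barrier, counted from the separated molecules, by 1.9 kcal/mol. Three levels remain, which share a second method and differ in basis set. The first of them keeps the basis set of the geometry. Going from B3LYP-D3(BJ)/def2-SVP to ωB97X-D/def2-SVP//B3LYP-D3(BJ)/def2-SVP, in electronic energy in the gas phase, raises the barrier, counted from the separated molecules, by 3.2 kcal/mol. A second basis set comes next. Going from B3LYP-D3(BJ)/def2-SVP to ωB97X-D/6-311+G(d,p)//B3LYP-D3(BJ)/def2-SVP, in electronic energy in the gas phase, raises the barrier, counted from the separated molecules, by 5.0 kcal/mol. A third closes the series. Going from B3LYP-D3(BJ)/def2-SVP to ωB97X-D/def2-TZVP//B3LYP-D3(BJ)/def2-SVP, in electronic energy in the gas phase, raises the barrier, counted from the separated molecules, by 6.3 kcal/mol.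

How high, then, is the barrier at each level? The calculation starts from a barrier of 16.2 kcal/mol in electronic energy above the separated molecules at B3LYP-D3(BJ)/def2-SVP in the gas phase. The single points stand in the same order as before, beginning with a barrier of 14.3 kcal/mol in electronic energy above the separated molecules at B3LYP-D3(BJ)/6-31G(d)//B3LYP-D3(BJ)/def2-SVP in the gas phase. Next comes a barrier of 19.4 kcal/mol in electronic energy above the separated molecules at ωB97X-D/def2-SVP//B3LYP-D3(BJ)/def2-SVP in the gas phase. The second basis set of the second method brings a barrier of 21.2 kcal/mol in electronic energy above the separated molecules at ωB97X-D/6-311+G(d,p)//B3LYP-D3(BJ)/def2-SVP in the gas phase. The series closes with a barrier of 22.5 kcal/mol in electronic energy above the separated molecules at ωB97X-D/def2-TZVP//B3LYP-D3(BJ)/def2-SVP in the gas phase.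

What is the energy of the whole step, from the two molecules to the bridged product? The optimised structures themselves give a reaction energy that comes to -36.5 kcal/mol in electronic energy between the separate, relaxed molecules of the two sides at B3LYP-D3(BJ)/def2-SVP in the gas phase. The first single point brings a reaction energy that comes to -39.7 kcal/mol in electronic energy between the separate, relaxed molecules of the two sides at B3LYP-D3(BJ)/6-31G(d)//B3LYP-D3(BJ)/def2-SVP in the gas phase. Next stands a reaction energy that comes to -38.3 kcal/mol in electronic energy between the separate, relaxed molecules of the two sides at ωB97X-D/def2-SVP//B3LYP-D3(BJ)/def2-SVP in the gas phase. Then comes a reaction energy that comes to -35.7 kcal/mol in electronic energy between the separate, relaxed molecules of the two sides at ωB97X-D/6-311+G(d,p)//B3LYP-D3(BJ)/def2-SVP in the gas phase. The series ends with a reaction energy that comes to -34.0 kcal/mol in electronic energy between the separate, relaxed molecules of the two sides at ωB97X-D/def2-TZVP//B3LYP-D3(BJ)/def2-SVP in the gas phase.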